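What happens in the step `C=N/[CH:4]=[C:1](\[N:7](C)C)[CH3:3]>>C=N/[CH:4]=[C:1](\[NH+:7](C)C)[CH2-:3]`, and how high is its barrier?

Start with the drawing. C1 carries three things: the dimethylamino nitrogen N7, the methyl carbon C3 and, through a double bond, C4. In this step, as in every member of its class, a hydrogen-nitrogen bond forms and a carbon-hydrogen bond breaks; the members are steps that start from one molecule, all from two public data sets and recomputed here. In the steps of one class the same bonds change and the same ones share an atom; the members have at most 9 non-hydrogen atoms.

Now the step in detail. The reactant `C=N/[CH:4]=[C:1](/[CH3:3])[N:7](C)C` is one neutral molecule with no ring. Counted without hydrogens, it has eight atoms: six carbons and two nitrogens. C4 bears one hydrogen and is joined by a single bond to the second nitrogen, which is double-bonded to a terminal methylene carbon. N7 bears two methyl groups, holds no hydrogen and carries no formal charge in the drawing. C3 bears three hydrogens, and one of them is named H3. H3 is the atom that changes partner: the bond C3-H3 breaks and the new bond N7-H3 forms. C3 and N7 are both neighbours of C1, and no other atom lies between them. The product `C=N/[CH:4]=[C:1](/[CH2-:3])[NH+:7](C)C` has N7 bearing the former H3, two methyl groups and a positive formal charge, while C3 is a methylene end with two hydrogens and a negative formal charge.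

Both barriers count from the minimum at the reactant end of the path, at B3LYP-D3(BJ)/def2-SVP, with geometries and harmonic frequencies of that level, as an ideal gas at 298.15 K and 1 atm; in this class one molecule passes through the saddle point. A free energy of activation holds more than the electronic barrier: the changes in zero-point energy and thermal enthalpy, and the entropy change times minus the temperature. The electronic barrier of this step, 69.7 kcal/mol, becomes 66.4 kcal/mol in free energy: the correction amounts to -3.3 kcal/mol. Among 197 steps of this class the correction runs from -4.4 kcal/mol to -3.0 kcal/mol in four cases of five, with -3.7 kcal/mol as its median; the step told here lies inside that range. For a further step of the class: its electronic barrier less 3.7 kcal/mol, margin 0.7 kcal/mol: enough in at least four of five counted steps. Tried on this step: 69.7 kcal/mol with 3.7 kcal/mol taken off comes to 66.0 kcal/mol; the calculation gives 66.4 kcal/mol: 0.4 kcal/mol off, inside the margin.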